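`C/[N+:8]([CH2-:2])=[CH:3]/[C:9](C)=O.CO[CH:4]=[CH2:7]>>CO[C@H:4]1[CH2:2][N:8](C)[C@H:3]([C:9](C)=O)[CH2:7]1`

`C=C/[CH:3]=[N+:8](/C)[CH2-:2].CO[CH:4]=[CH2:7]>>C=C[C@@H:3]1[N:8](C)[CH2:2][C@@H:4](OC)[CH2:7]1`

One class holds both reactions shown: taken from left to right as drawn, either one is a 1,3-dipolar cycloaddition of an azomethine ylide to an alkene.

The acetyl member and the vinyl member share their alkene, which carries a methoxy group on C4 and has C7 as its methylene end. They also share the core of the ylide: a methylene carbon C2 with a formal negative charge, bound to N8, which bears a methyl group and a formal positive charge and is double-bonded to C3. These two molecules make up the left-hand side of each reaction. The right-hand side of each is one neutral molecule, a five-membered ring running through N8, C2, C4, C7 and C3. Two bonds are new on that side in both members: C3-C7 forms and C2-C4 forms. C7-C4 drops to a single bond, and C3-N8 drops to a single bond. No pair of atoms bonded on the left-hand side is parted on the right-hand side, and the two formal charges are gone. The one group that is changed stands on C3. In the acetyl member it is the acetyl group, attached through its carbonyl carbon C9; in the vinyl member it is the vinyl group, attached through one of its alkene carbons. On both sides of each reaction this group sits directly on C3, an atom whose bonds change, and on the right-hand side C3 is the ring carbon between N8 and C7.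

Both reaction energies are defined alike: the difference between the separate, relaxed molecules of the two sides, with the left-hand side subtracted; which member has the lower, that is the more negative, reaction energy is said only for differences above 1.0 kcal/mol; the structures of reactants and products were optimised once, at B3LYP-D3(BJ)/def2-SVP, and both levels use them; gas phase and electronic energy are common to the four reaction energies.

At B3LYP/def2-SVP, -38.0 kcal/mol is computed as the reaction energy of the acetyl member, -49.9 kcal/mol as that of the vinyl member: the vinyl member is lower in reaction energy by 11.9 kcal/mol.

At B3LYP-D3(BJ)/def2-SVP the acetyl member shows a reaction energy of -45.5 kcal/mol, the vinyl member one of -56.3 kcal/mol: the vinyl member is lower in reaction energy by 10.8 kcal/mol.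

The difference, the vinyl member's reaction energy less the acetyl member's, is itself a reaction energy: that of a formal exchange, the vinyl member's reaction run forwards and the acetyl member's run backwards.

The step from B3LYP/def2-SVP to B3LYP-D3(BJ)/def2-SVP changes the reaction energy of the acetyl member by -7.5 kcal/mol and that of the vinyl member by -6.4 kcal/mol; that takes the difference from -11.9 kcal/mol to -10.8 kcal/mol: a change of 1.1 kcal/mol.

From 354 reactions of this class 381 pairs were formed and counted: signs aside, the median is 7.8 kcal/mol for a reaction energy's shift and 0.7 kcal/mol for a difference's change, and 1.3 kcal/mol bounds the change in eight pairs out of ten; for the 302 pairs that can be ranked at B3LYP/def2-SVP, the ranking at B3LYP-D3(BJ)/def2-SVP is the same in 269, reversed in 2 and too close to call in 31; this pair was itself counted.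

In the case of one more pair from this class, the difference at B3LYP-D3(BJ)/def2-SVP can be put equal to the one at B3LYP/def2-SVP, a rule that is off by 1.3 kcal/mol or less eight times out of ten; the lower member stays the lower in 269 of 302 pairs that can be ranked; single reaction energies are shifted at least twice as much, 7.8 kcal/mol against 0.7 kcal/mol in the median; the accuracy of either level is not what these counts test.

For this pair the rule is off by 1.1 kcal/mol, a miss within the 1.3 kcal/mol that covers eight pairs in ten; the vinyl member stays the lower member, at B3LYP/def2-SVP and at B3LYP-D3(BJ)/def2-SVP.

How often such an estimate holds was counted on some computed cases of the class; for further cases it may hold less often.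

On the same geometries the more reliable ωB97M-V/def2-TZVP gives reaction energies of -51.6 kcal/mol for the acetyl member and -65.0 kcal/mol for the vinyl member.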